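`CCOC(=O)C/[C:5]([CH2:6]C(=O)OCC)=[O+:8]/[O-:4]>>CCOC(=O)C/[C:5](=[CH:6]\C(=O)OCC)[O:8][OH:4]`

`CC/[C:5]([CH2:6]C)=[O+:8]/[O-:4]>>CC/[C:5](=[CH:6]\C)[O:8][OH:4]`

Read from left to right, both reactions drawn here are of one class: each is a 1,4-shift of a hydrogen from the syn alkyl group of a carbonyl oxide to its end oxygen.

Both reactions share one reacting core. In the ethoxycarbonyl member and in the methyl member alike, C5 is the carbon of a carbonyl oxide: it is double-bonded to O8, which carries the formal positive charge, and O8 is singly bonded to the end oxygen O4, which carries the formal negative charge. C5 is also bonded to C6, and C6 bears the migrating hydrogen H6. In the same step, H6-O4 forms and H6-C6 breaks. C6-C5 rises to a double bond, and C5-O8 drops to a single bond. The group that is changed sits directly on C6, an atom that loses its bond to H6. In the ethoxycarbonyl member, C6 carries an ethoxycarbonyl group, attached through its carbonyl carbon; in the methyl member, C6 carries a methyl group. The other substituent on C5 repeats the alkyl group that contains C6: it is a methylene carrying an ethoxycarbonyl group in the ethoxycarbonyl member and an ethyl group in the methyl member. It gains and loses no bond in the drawn reaction. Each product is a neutral alkenyl hydroperoxide. Its C5 is double-bonded to C6 and singly bonded to O8; O8 carries O4, and O4 carries the former H6.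

The kind of energy and the level stay the same throughout: electronic energy, at B3LYP-D3(BJ)/def2-SVP; both media use one set of geometries, optimised in the gas phase; two barriers that lie 1.0 kcal/mol or less apart count as too close to call; the zero of both barriers is the reactant at its lowest located minimum.

In the gas phase the barrier is 11.8 kcal/mol for the ethoxycarbonyl member and 15.8 kcal/mol for the methyl member: the ethoxycarbonyl member has the lower barrier, by 4.0 kcal/mol.

In a conductor-like polarizable continuum model of acetonitrile, the ethoxycarbonyl member has a barrier of 13.8 kcal/mol and the methyl member one of 19.0 kcal/mol; the ethoxycarbonyl member's is the lower by 5.2 kcal/mol.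

Going from the gas phase to the conductor-like model of acetonitrile, the barrier of the ethoxycarbonyl member moves by +2.0 kcal/mol, that of the methyl member by +3.2 kcal/mol; taken as the methyl member's barrier less the ethoxycarbonyl member's, the gap is +4.0 kcal/mol in the gas phase and +5.2 kcal/mol in the conductor-like model of acetonitrile, a move of 1.2 kcal/mol.

Across 82 counted pairs of 38 reactions in this class, a barrier's move has a median size of 2.2 kcal/mol, a gap's move one of 0.9 kcal/mol, and eight of ten gaps move by no more than 1.9 kcal/mol; among the 54 pairs with a called gap in the gas phase the order is the same in the conductor-like model of acetonitrile for 46, the other way round for 1 and too close to call for 7; the count takes in this pair too.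

Turning to a further pair of the class, the gap in the gas phase stands for the gap in the conductor-like model of acetonitrile, give or take 1.9 kcal/mol in eight cases of ten; against a gap's 0.9 kcal/mol, a barrier's own median move is 2.2 kcal/mol: twice as much or more; what is counted is what the change of medium does to a pair's gap, not the error of the continuum model.

Worked on this pair: a move of 1.2 kcal/mol, within the allowance of 1.9 kcal/mol; the pair's order holds: the ethoxycarbonyl member has the lower barrier in the gas phase and in the conductor-like model of acetonitrile.

How often such an estimate holds was counted on some computed cases of the class; for further cases it may hold less often.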